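`CO/[CH:6]=[CH:7]/[CH:9]=[CH2:8].C[N:2]=[O:1]>>CO[C@H:6]1[CH:7]=[CH:9][CH2:8][N:2](C)[O:1]1`

`[CH2:8]=[CH:9][CH:7]=[CH2:6].C[N:2]=[O:1]>>C[N:2]1[CH2:8][CH:9]=[CH:7][CH2:6][O:1]1`

Read from left to right, both reactions drawn here are of one class: each is a hetero-Diels-Alder reaction of a diene with a heterodienophile.

Same in both members: the partner is nitrosomethane, with a methyl group on N2 and a double bond between N2 and O1, and the diene is a four-carbon chain running C6, C7, C9, C8, with double bonds at C7-C6 and C8-C9. Two bonds form, C8-N2 and C6-O1. No bond breaks as drawn. C8-C9 drops to a single bond, C7-C6 drops to a single bond, N2-O1 drops to a single bond, and C9-C7 rises to a double bond. The one change sits on C6: the methoxy member carries a methoxy group there, the hydrogen member a hydrogen. C6 gains a bond, so the group stands directly on a reacting atom. Each product is a six-membered ring, running O1, N2, C8, C9, C7, C6, with the methyl group on N2. C6 is a stereocentre bearing the methoxy group in the methoxy member's product and a methylene in the hydrogen member's.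

Both levels are asked on one set of geometries, optimised at B3LYP-D3(BJ)/def2-SVP; at 1.0 kcal/mol or less a gap counts as too close to call; for either member a barrier is the height above the separated molecules; every barrier below is an electronic energy in the gas phase. The members are compared by their exo transition states, and the endo ones are left out.

At B3LYP/def2-SVP the barrier is 16.2 kcal/mol for the methoxy member and 17.3 kcal/mol for the hydrogen member, a gap of 1.1 kcal/mol with the methoxy member as the lower.

The barriers at B3LYP-D3(BJ)/def2-SVP are 9.9 kcal/mol for the methoxy member and 11.6 kcal/mol for the hydrogen member; between the two lies a gap of 1.7 kcal/mol, the methoxy member being the lower.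

Going from B3LYP/def2-SVP to B3LYP-D3(BJ)/def2-SVP, the barrier of the methoxy member moves by -6.3 kcal/mol, that of the hydrogen member by -5.7 kcal/mol; the hydrogen member's barrier less the methoxy member's makes a gap of +1.1 kcal/mol before the change and of +1.7 kcal/mol after, a move of 0.6 kcal/mol.

Taking the counted pairs of the class together, 509 pairs of 516 reactions, 7.2 kcal/mol is the median size of a barrier's move and 0.3 kcal/mol that of a gap's; eight of ten gaps move by 0.8 kcal/mol or less; the order that is called at B3LYP/def2-SVP, in 349 pairs, stands at B3LYP-D3(BJ)/def2-SVP in 322, is turned round in 2 and is too close to call in 25; this pair is one of those counted.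

With a further pair of the class in view, the gap at B3LYP/def2-SVP carries over to B3LYP-D3(BJ)/def2-SVP as it is, within 0.8 kcal/mol in eight cases of ten; a barrier by itself moves by 7.2 kcal/mol in the median, at least twice as far as a gap (0.3 kcal/mol); the 0.8 kcal/mol comes from the spread of the gaps' moves and holds nothing of the error of either level.

Worked on this pair: a move of 0.6 kcal/mol, within the 0.8 kcal/mol that eight of ten keep; the order of the two holds, with the methoxy member the lower at B3LYP/def2-SVP as at B3LYP-D3(BJ)/def2-SVP.

How often such an estimate holds was counted on some computed cases of the class; for further cases it may hold less often.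

Outside that comparison, on the same geometries, the more reliable ωB97M-V/def2-TZVP gives barriers of 19.7 kcal/mol for the methoxy member and 21.9 kcal/mol for the hydrogen member.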